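`C[C:6](=[O:5])[C:8](C1CCC1)=[C:1]=[O:4].C[C:9]#[CH:3]>>C[c:6]1[o:5][c:9](C)[cH:3][c:1](=[O:4])[c:8]1C1CCC1`

`COC[C:8](=[C:1]=[O:4])[C:6](C)=[O:5].C[C:9]#[CH:3]>>COC[c:8]1[c:1](=[O:4])[cH:3][c:9](C)[o:5][c:6]1C`

The two reactions drawn here belong to one class: read from left to right, each is a [4+2] cycloaddition of an alpha-oxoketene with an alkyne to a 4H-pyran-4-one.

The single change between the two structures is the group on C8: a four-membered carbon ring, attached through one of its carbons, in the cyclobutyl member, and a methylene carrying a methoxy group in the methoxymethyl member. The rest of the drawing is common to both. In each alpha-oxoketene, C6 carries a methyl group and the carbonyl oxygen O5 and is joined to C8, and the ketene unit runs from C8 through C1 to O4. The alkyne partner is also common to both: its terminal carbon C3 carries hydrogen, and C9 carries a methyl group. Two bonds form, O5-C9 and C1-C3, and they close a six-membered ring of C6, O5, C9, C3, C1 and C8. As drawn, O5-C6 drops to a single bond, C8-C1 drops to a single bond, C6-C8 rises to a double bond, and the triple bond C9-C3 becomes a double bond. The varied group sits on C8, an atom that takes part in neither new bond and stands next to C1, one end of C1-C3. Each product is a ring ketone with O4 on C1, methyl groups on C6 and C9, hydrogen on C3 and the varied group on C8.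

Either member's barrier starts from the separated molecules; electronic energy and the level B3LYP-D3(BJ)/def2-SVP apply to every barrier here; no structure is optimised anew in the solvent model: the geometries are the gas-phase ones; a gap is called only where it is larger than 1.0 kcal/mol.

In the gas phase one finds a barrier of 15.8 kcal/mol for the cyclobutyl member and of 13.4 kcal/mol for the methoxymethyl member; the methoxymethyl member's is the lower by 2.4 kcal/mol.

In a conductor-like polarizable continuum model of toluene the barrier is 16.9 kcal/mol for the cyclobutyl member and 14.7 kcal/mol for the methoxymethyl member, a gap of 2.2 kcal/mol with the methoxymethyl member as the lower.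

From the gas phase to the conductor-like model of toluene the cyclobutyl member's barrier moves by +1.1 kcal/mol and the methoxymethyl member's by +1.3 kcal/mol; the gap, the methoxymethyl member's barrier less the cyclobutyl member's, goes from -2.4 kcal/mol to -2.2 kcal/mol: a move of 0.2 kcal/mol.

Among 299 counted pairs that 216 reactions of the class form, 1.4 kcal/mol is the median size of a barrier's move and 0.2 kcal/mol that of a gap's; eight of ten gaps move by 0.4 kcal/mol or less; the order that is called in the gas phase, in 196 pairs, stands in the conductor-like model of toluene in 181, is turned round in none and is too close to call in 15; this pair is among those counted.

Where a further pair of the class comes in, carry the gap over from the gas phase to the conductor-like model of toluene unchanged and allow 0.4 kcal/mol, which covers eight cases of ten; the barriers themselves move at least twice as far: 1.4 kcal/mol in the median against 0.2 kcal/mol; none of these numbers says how accurate the continuum model is.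

The gap of this pair moves by 0.2 kcal/mol, which lies within the 0.4 kcal/mol that covers eight cases of ten; the order of the two holds, with the methoxymethyl member the lower in the gas phase as in the conductor-like model of toluene.

How often such an estimate holds was counted on some computed cases of the class; for further cases it may hold less often.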